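Start with the bonds to be made and broken, by their atom labels, in this reaction: `[Cl:6][C:3][Cl:7].Br[C:4]#[CH:5]>>Br[C:4]1=[CH:5][C@:3]1([Cl:6])[Cl:7]`. The step drawn here, read from left to right, is an addition of a singlet carbene to an alkyne (a cyclopropene forms).

Two bonds form, C3-C5 and C3-C4, and both of them end on the same carbon. Nothing is drawn as breaking. C5-C4 drops to a double bond, from the triple bond of the alkyne. The carbene partner, `[Cl:6][C:3][Cl:7]`, is a single carbon, C3, carrying two chlorine atoms, Cl6 and Cl7, and nothing else. C3 has two bonds in this molecule, and no formal charge is drawn on it. The other partner, `[CH:5]#[C:4]Br`, is bromoacetylene: two carbons, C4 and C5, joined by the triple bond. C4 carries the bromine atom and C5 carries the one hydrogen atom, and these are the only substituents on the alkyne. The two ends of the triple bond therefore differ in what they bear. As drawn, the bromine stays on its carbon, the hydrogen stays on its carbon, and both chlorines stay on theirs. What is new in the product, `[Cl:6][C:3]1([Cl:7])[CH:5]=[C:4]1Br`, is a three-membered ring made of C3, C4 and C5, with the double bond between C4 and C5. C3 is now a ring carbon with four bonds, two of them to chlorine.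

Counted from the complex of the two partners: electronic energies, gas phase, geometries from B3LYP-D3(BJ)/def2-SVP throughout. The two molecules first bind to a complex that lies 3.8 kcal/mol below them at B3LYP-D3(BJ)/def2-SVP; from the separated molecules the saddle point stands at 1.8 kcal/mol: the barriers here count from the complex, where the climb starts. Keep basis-set superposition in mind: with a double-zeta basis, partners that sit close use each other's basis functions, so the complex and the saddle point both come out a few kcal/mol too low relative to the separated molecules. 5.6 kcal/mol at B3LYP-D3(BJ)/def2-SVP, 6.0 kcal/mol at B3LYP-D3(BJ)/def2-TZVP: this step's barrier moves by +0.4 kcal/mol between the two. Over 111 steps of the class, computed alike, that change has a median of +0.6 kcal/mol; its middle eight tenths run from 0.0 kcal/mol to +1.1 kcal/mol: this step lies inside that span. For a next step of this class computed alike: add the class's median to the barrier at B3LYP-D3(BJ)/def2-SVP and allow for 0.6 kcal/mol: in eight of ten or more of these steps the sum lay that near the barrier at B3LYP-D3(BJ)/def2-TZVP. This step's own sum, 6.2 kcal/mol, misses its barrier at B3LYP-D3(BJ)/def2-TZVP by 0.2 kcal/mol: within the allowance; without the median added the miss is 0.4 kcal/mol; this step is itself among the 111 steps counted.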